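`C[C:9]([C-:1](C#N)[N+:4](c1ccc(Cl)cc1)=[CH2:6])=[O:8]`

A: Start with what the drawing shows. C1 carries the cyano group and a formal minus charge. It is bonded to N4 and to C9, the carbonyl carbon of an acetyl group, whose oxygen is O8. N4 carries a formal plus charge, a chlorophenyl ring and a double bond to C6, a methylene end. The chain runs from C6 through N4, C1 and C9 to O8.

B: Give me the reaction as drawn.

A: It is `C[C:9]([C-:1](C#N)[N+:4](c1ccc(Cl)cc1)=[CH2:6])=[O:8]>>C[C:9]1=[C:1](C#N)[N:4](c2ccc(Cl)cc2)[CH2:6][O:8]1`.

B: And its name?

A: As drawn, from left to right, this step is a ring closure of an acyl azomethine ylide to a 4-oxazoline.

B: Which bonds differ between the two sides?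

A: C6-O8 forms. C9-O8 drops to a single bond, N4-C6 drops to a single bond, and C1-C9 rises to a double bond. The cyano group stays on C1, the methyl group on C9 and the chlorophenyl ring on N4. The formal charges are gone on the right-hand side, and that side holds a five-membered ring.

B: Then to the calculation. On what terms do we read it?

A: What follows is electronic energy at B3LYP-D3(BJ)/def2-SVP in the gas phase, with each barrier counted from the minimum at the reactant end of the path, wherever nothing else is named. Bond orders are Wiberg bond orders in the IAO basis. The path runs in one stage.

B: How high is the barrier?

A: The climb amounts to a 6.0 kcal/mol barrier at B3LYP-D3(BJ)/def2-SVP in the gas phase, in electronic energy, above the minimum at the reactant end of the path. Beside it stands a 4.7 kcal/mol barrier at ωB97M-V/def2-TZVP//B3LYP-D3(BJ)/def2-SVP in the gas phase, in electronic energy, above the minimum at the reactant end of the path.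

B: Where does the transition state lie?

A: The transition state is reached at 48% of the stretch of the path in which the bonds change.

B: How far has the bond change come at the transition state?

A: Judged by how far the bond change has come at the transition state, 31% (under 40% early, over 60% late), the transition state is early; the per cent of the stretch says where it lies on the way, which is another measure.

B: Look at C6 and O8 near that place. How far apart do they stand?

A: Along the path, once 49% of the stretch of the path in which the bonds change lies behind, the electronic energy at B3LYP-D3(BJ)/def2-SVP in the gas phase has come to 6.0 kcal/mol above the minimum at the reactant end of the path; C6-O8 measures 2.05 Å (bond order 0.37).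

B: Where does C6-O8 pass the midpoint of its change?

A: C6-O8 reaches half of its change at 63% of the stretch of the path in which the bonds change.

B: And C6-O8 at the close of that stretch?

A: In the calculation, once 99% of the stretch of the path in which the bonds change lies behind, the electronic energy at B3LYP-D3(BJ)/def2-SVP in the gas phase has come to 6.3 kcal/mol below the minimum at the reactant end of the path; C6-O8 measures 1.48 Å (bond order 0.88). The path goes on beyond the point at 99% of that stretch: the energy there is still 2.3 kcal/mol above the minimum at the product end of the path. The step has a reaction energy of -8.6 kcal/mol at B3LYP-D3(BJ)/def2-SVP in the gas phase, in electronic energy, between the minima at the two ends of the path.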